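`Br[c:1]1[cH:7][cH:3]o[cH:2]1.FC(F)(F)/[N:4]=[CH:5]/c1ccccc1`

What does exchanging the group on N4 of the imine do to its cycloaddition with a bromofuran? Both reactions start from the diene `Brc1ccoc1` and an imine with a phenyl group on C5. The trifluoromethyl member is drawn as `Br[c:1]1[cH:7][cH:3]o[cH:2]1.FC(F)(F)/[N:4]=[CH:5]/c1ccccc1>>FC(F)(F)[N:4]1[C@H:2]2O[C@H:3]([CH:7]=[C:1]2Br)[C@H:5]1c1ccccc1`, and the oxazol-2-yl member has the imine `[CH:5](=[N:4]\c1ncco1)/c1ccccc1`. In each, two bonds form, C3-C5 and C2-N4, and C7-C1 rises to a double bond, while N4-C5, C1-C2 and C3-C7 drop to single bonds. The ring oxygen stays bonded to C2 and C3.

The one difference is the group on N4: trifluoromethyl in one member, oxazol-2-yl in the other. It sits directly on a reacting atom, one that gains a bond in this step. What does the exchange do to the barrier? And what does it do to each forming bond at the transition state?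

What follows is electronic energy at ωB97M-V/def2-TZVP on geometries from B3LYP-D3(BJ)/def2-SVP in the gas phase, with each barrier counted from the separated molecules, wherever nothing else is named. In the calculation, going from the trifluoromethyl member to the oxazol-2-yl member lowers the barrier in electronic energy above the separated molecules at ωB97M-V/def2-TZVP//B3LYP-D3(BJ)/def2-SVP in the gas phase by 2.3 kcal/mol, from 23.1 kcal/mol to 20.8 kcal/mol. The geometry's own level comes to a second pair of barriers: the barrier in electronic energy above the separated molecules at B3LYP-D3(BJ)/def2-SVP in the gas phase for the oxazol-2-yl member, 19.5 kcal/mol, is lower than that for the trifluoromethyl member, 21.1 kcal/mol.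

Now the two transition states. Bond orders are Wiberg bond orders in the IAO basis, at B3LYP-D3(BJ)/def2-SVP. The exchanged group stands on N4. The bond to ask about next is C2-N4: how far has it come in each member? The share of its change in bond order that C2-N4 has made at the transition state of the trifluoromethyl member, 44%, is larger than that at the transition state of the oxazol-2-yl member, 33%. At the other end of the imine stands C5. How far has C3-C5 come? The share of its change in bond order that C3-C5 has made at the transition state of the trifluoromethyl member, 56%, is smaller than that at the transition state of the oxazol-2-yl member, 69%. Read across the two forming bonds, C3-C5 is further along than C2-N4 at the transition state of the oxazol-2-yl member.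

What of the two bonds as a pair? The mean share of their change in bond order that the two forming bonds have made at the transition state of the trifluoromethyl member, 50%, and that at the transition state of the oxazol-2-yl member, 51%, are about the same. How evenly do they change? The synchronicity at the transition state of the trifluoromethyl member, 0.88, is larger than that at the transition state of the oxazol-2-yl member, 0.64. Where does the saddle point stand on the path? The transition state is central in both members. And where does each reaction end? The reaction energy in electronic energy between the separate, relaxed molecules of the two sides at ωB97M-V/def2-TZVP//B3LYP-D3(BJ)/def2-SVP in the gas phase for the trifluoromethyl member, -4.6 kcal/mol, and that for the oxazol-2-yl member, -5.5 kcal/mol, are about the same.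

Does the progress of C3-C5 at the transition state go along with the barrier?

In this pair the lower barrier in electronic energy above the separated molecules at ωB97M-V/def2-TZVP//B3LYP-D3(BJ)/def2-SVP in the gas phase goes with the larger share of its change in bond order that C3-C5 has made at the transition state.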